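Let us put the two molecules on the board and read off what sits on the atoms we care about. Partner A is `C[N-:1][N+:6]#[C:4]C(F)(F)F`, which bears N1, C4 and N6, and partner B is `C[C:3](=[O:2])CC(F)(F)F`, which bears O2 and C3. N1 carries a methyl group and the formal negative charge, N6 carries the formal positive charge and no substituent, and C4 carries a trifluoromethyl group. C3 is the carbonyl carbon: it bears a methyl group and a methylene group, and that methylene bears a second trifluoromethyl group. O2 bears nothing further.

Now we write the whole change as drawn: `C[N-:1][N+:6]#[C:4]C(F)(F)F.C[C:3](CC(F)(F)F)=[O:2]>>C[N:1]1[N:6]=[C:4](C(F)(F)F)[O:2][C@@:3]1(C)CC(F)(F)F`. The step drawn here, read from left to right, is a 1,3-dipolar cycloaddition of a nitrile imine to a carbonyl group.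

Let us read the two sides against each other. C4-O2 forms and N1-C3 forms, so a ring of five atoms closes, running through N1, N6, C4, O2 and C3. O2-C3 drops to a single bond, C4-N6 drops from a triple to a double bond, and the formal charges of partner A are gone from the drawing of the product. That leaves us with questions. How long are the two new bonds at the transition state? How far has each of them come? Where between the two ends does that point lie? And how high is it?

We need one convention before we talk about progress: by bond order is meant the Wiberg bond order in the IAO basis, by charge the IAO charge, at B3LYP-D3(BJ)/def2-SVP. The optimised saddle point, with a single imaginary frequency of 315i cm-1, has C4-O2 at 1.99 Å and N1-C3 at 2.25 Å at the transition state. Now we turn to how far each bond has travelled. C4-O2 stands at 28% of its change in bond order, and N1-C3 stands at 26% of its change in bond order. C4-O2 and N1-C3 are about equally far along at the transition state, with a synchronicity of 0.96 at the transition state. What about the bonds that are already there in the reactants? At this same point we find an O2-C3 bond order of 1.57 at the transition state, a C4-N6 bond order of 1.92 and an N1-N6 bond order of 1.52. So where on the path are we? The saddle point is early, and along the path the bonds change in one stage.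

Next come the electrons: which way does charge pass between the two molecules? Take the frontier orbitals: the gap from the HOMO of partner A to the LUMO of partner B at B3LYP-D3(BJ)/def2-SVP, 6.0 eV, and the gap from the HOMO of partner B to the LUMO of partner A at B3LYP-D3(BJ)/def2-SVP, 5.9 eV, are about the same. As for the charge itself, partner A has given up 0.05 e of charge at the transition state, and partner B has taken up 0.05 e of charge at the transition state.

That leaves the energies: how high is the climb, and where does the step end? Unless something else is named, an energy here is an enthalpy at ωB97M-V/def2-TZVP on geometries from B3LYP-D3(BJ)/def2-SVP in the gas phase and a barrier is counted from the separated molecules. The calculation gives an 8.9 kcal/mol barrier in enthalpy above the separated molecules at ωB97M-V/def2-TZVP//B3LYP-D3(BJ)/def2-SVP in the gas phase. The step closes with a reaction energy that comes to -52.5 kcal/mol in enthalpy between the separate, relaxed molecules of the two sides at ωB97M-V/def2-TZVP//B3LYP-D3(BJ)/def2-SVP in the gas phase.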